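Question: how does the allyl cyanate `C=C[C@H](OC#N)C1OCCO1` turn into the allyl isocyanate `O=C=NC/C=C/C1OCCO1`, in what sequence do the bonds change, and how high is the barrier?

Start with the groups around the reacting atoms, as drawn in `C1COC([C@H:5]([CH:9]=[CH2:6])[O:7][C:4]#[N:2])O1>>C1COC(/[CH:5]=[CH:9]/[CH2:6][N:2]=[C:4]=[O:7])O1`. C5 is a stereocentre that carries three things besides its hydrogen: the acetal carbon of a five-membered dioxolane ring, the vinyl group made of C9 and C6, and the cyanate oxygen O7. O7 is joined to C4, and C4 is triply bonded to the terminal nitrogen N2. C6 is an unsubstituted methylene end. Counting N2, C4, O7, C5, C9 and C6 gives a chain of six atoms whose two ends, N2 and C6, are not yet bonded. In the product the isocyanate nitrogen sits on C6, and the double bond lies between C5 and C9 with trans geometry. So N2-C6 forms, O7-C5 breaks, C5-C9 rises to a double bond, C9-C6 drops to a single bond, C4-O7 rises to a double bond, and N2-C4 drops to a double bond. The reacting atoms make a ring of six at the transition state.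

From the structures alone, the forecaster reasoned that the change from cyanate to isocyanate should release much energy. It reasoned that the saddle point should therefore look like the reactant and lie early on the path. The forecaster mistakenly thought that the dioxolane oxygens would support a partial positive charge on C5 as the bond to oxygen loosens; in fact they lie beyond the saturated acetal carbon and withdraw electron density inductively. The forecaster judged the cyanate nitrogen a weak nucleophile at the start, so the new bond to nitrogen was expected to come after the cleavage. No intermediate was expected, so the staggered changes should still run in one continuous stage. The forecaster expected a barrier under that of the all-carbon analogue.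

Now the path itself. Two conventions come first: energies are given in electronic energy at B3LYP-D3(BJ)/def2-SVP in the gas phase, unless something else is named, and a barrier is counted from the minimum at the reactant end of the path, and bond orders are Wiberg bond orders in the IAO basis.

At the start of the bond changes, look at the gap between the two chain ends and at the bond from C5 to oxygen: 1% into the stretch of the path in which the bonds change, the electronic energy at B3LYP-D3(BJ)/def2-SVP in the gas phase stands at 6.0 kcal/mol above the minimum at the reactant end of the path; N2-C6 is 2.83 Å long (bond order 0.02), O7-C5 is 1.56 Å long (0.76).

The next place to look at the same two bonds is the top of the energy profile: 34% into that stretch the energy stands at 13.6 kcal/mol; N2-C6 is 2.47 Å long (bond order 0.17), O7-C5 is 2.03 Å long (0.34). The transition state lies at 34% of the stretch of the path in which the bonds change. On its position, the blind forecast that the transition state would be early holds: judged by how far the bond changes have come, the transition state is early.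

Which of the two bonds moves when? O7-C5 reaches half of its change at 27% of the stretch of the path in which the bonds change, whereas N2-C6 reaches half of its change at 64% of that stretch. As for the sequence, the blind forecast that O7-C5 would change before N2-C6 along the path holds: along the path O7-C5 changes before N2-C6. The forecast that the path would run in one stage holds: along the path the bonds change in one stage.

That leaves the height. The path's own profile gives a 13.6 kcal/mol barrier in electronic energy above the minimum at the reactant end of the path at B3LYP-D3(BJ)/def2-SVP in the gas phase. A single-point energy on the same geometries yields an 18.9 kcal/mol barrier in electronic energy above the minimum at the reactant end of the path at ωB97M-V/def2-TZVP//B3LYP-D3(BJ)/def2-SVP in the gas phase. Concerning the height, the blind forecast of 22.0 kcal/mol for the barrier in electronic energy above the minimum at the reactant end of the path at B3LYP-D3(BJ)/def2-SVP in the gas phase was 8.4 kcal/mol too high.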